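A: Rings first. `O1CCn2[c:7]([c:3]([cH:5]n2)-[c:6]2[cH:2]c(nc[c:8]2Cl)NC([C@H]2CCC[C@@H](NC(=O)C)C2)=O)[CH2:4]1`, compound P, joins a pyridine ring at C6 to a pyrazole ring at C3. The pyrazole shares the bond between C7 and one of its nitrogens with a six-membered ring that holds an oxygen. Away from the axis, an amide nitrogen on the pyridine ring leads through a carbonyl to a cyclohexane ring bearing an acetamide group.

B: `CC1(C[C@@H](c2c(N1)c([cH:14][c:11]([c:16]2Cl)-[c:12]1[cH:9]ccc2[c:15]1n(cc2)[CH3:10])C)C)C`, compound Q, joins a benzene ring at C11 to the six-membered ring of an indole at C12. The benzene ring shares a bond with a saturated six-membered ring that holds a nitrogen and carries methyl groups. The indole nitrogen also bears a methyl group, and it is bonded to C15.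

A: The source of the coordinates and energies is a neural network potential named OrbMol v2.

B: Which neighbours count in the first drawing?

A: Around C3-C6 of compound P, C8 bears a chlorine, C2 bears a hydrogen, C7 belongs to a fused ring and C5 bears a hydrogen. Beyond them, C2 lies beside the ring carbon bearing the amide nitrogen, and C5 lies between C3 and a pyrazole nitrogen.

B: Next to the axis of compound Q, C16 bears a chlorine, C14 bears a hydrogen, C15 belongs to a fused ring and C9 bears a hydrogen. Beyond them, C14 lies beside a carbon bearing a methyl group, and C16 lies beside a ring-fusion carbon.

A: Both axes carry the same set of neighbours. The rings differ: C3 sits in a five-membered ring, C12 in a six-membered ring. C7 carries the carbon of the oxygen ring, and C15 carries the indole nitrogen with its methyl group.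

B: These molecules differ in more than the groups beside the axis.

A: Now to the motion.

B: The step, each time, is the passage of two linked aromatic rings through one plane.

A: Which atoms pair off in compound P?

B: At the saddle point C7 of compound P faces C2 and C5 faces C8. H4 sits on the carbon bonded to C7, and H2 sits on C2. Where C7 of compound P passes C2, H4···H2 closes to 1.90 Å at the transition state. The angle between the two ring planes of compound P goes from about 35° at the start to 6° at the transition state and to about 40° at the end.

A: At the saddle point C15 of compound Q faces C14 and C9 faces C16. H10 sits on the methyl group of the indole nitrogen, and H14 sits on C14. On the edge where C15 of compound Q faces C14, the closest contact at the saddle point is H10···H14 at 1.95 Å. The twist of one ring against the other of compound Q reads 20° in the transition structure, against about 80° at the start and about 80° at the end.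

B: The potential mimics ωB97M-V in def2-TZVPD.

A: Now the energies.

B: The zero is the starting form, in gas-phase electronic energy.

A: The computation finds a climb of 2.8 kcal/mol to the saddle point for compound P and a 26.1 kcal/mol barrier for compound Q.

B: Each barrier comes from one starting conformer only.

A: Counted from the start, the final form of compound P is 1.0 kcal/mol higher. The end of compound Q lies at 0.2 kcal/mol against the start, which counts as level.

B: Each molecule has a single computed saddle point here, and more may exist.

A: Set the two climbs side by side.

B: Compound Q has the higher barrier, 23.3 kcal/mol above that of compound P.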